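In `CC(C)(c1ccccc1Cl)[CH:7]=[O+:5][BH3-:8]>>CC(C)(c1ccccc1Cl)[CH2:7][O:5][BH2:8]`, the reacting carbon C7 carries one hydrogen and a carbon that bears two methyl groups and a phenyl ring, and that ring has a chlorine on the position next to its point of attachment. C7 is doubly bonded to O5, O5 is bonded to B8, and B8 carries H8 and two further hydrogens. As drawn, from left to right, this step is a hydride shift from boron to carbon in the Lewis adduct of a borane and a carbonyl compound. On the left stands an aldehyde bound through its oxygen to borane, a single molecule with a formal positive charge on O5 and a formal negative charge on B8. On the right stands one neutral molecule, an alkoxyborane, in which O5 links the carbon framework to a boron with two hydrogens. The H8-C7 bond is new on the product side, and the B8-H8 bond is gone. C7-O5 drops to a single bond, and C7 now carries two hydrogens, the former H8 and the one it had on the left. B8 has three bonds in place of four, and O5 and B8 are both formally uncharged. Electronic energies in the gas phase are used throughout; both levels are run on one set of geometries, from B3LYP-D3(BJ)/def2-SVP; by reaction energy is meant the difference between the reactant and the product, each at its lowest located minimum. From B3LYP-D3(BJ)/def2-SVP to B3LYP-D3(BJ)/def2-TZVP this step's reaction energy goes from -35.1 kcal/mol to -33.9 kcal/mol, a shift of +1.2 kcal/mol. Over 253 counted steps of this class, the same change of level shifts the reaction energy by +1.1 kcal/mol in the median, by +0.3 kcal/mol to +1.5 kcal/mol in eight of ten; this step is among those counted and lies inside that span. For a further step of this class, add 1.1 kcal/mol to its reaction energy at B3LYP-D3(BJ)/def2-SVP to estimate the one at B3LYP-D3(BJ)/def2-TZVP, with a margin of 0.8 kcal/mol (how far the span above reaches from its median); it is the shift's spread that the margin measures: how near either level comes to the true value is another matter. On this step: -35.1 kcal/mol plus 1.1 kcal/mol gives -34.0 kcal/mol; the value computed at B3LYP-D3(BJ)/def2-TZVP is -33.9 kcal/mol; 0.1 kcal/mol apart, inside the margin.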